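Methyl and fluorine sit on the two inner carbons of the four-carbon chain in `C[C:2](=[CH2:1])[C:6](F)=[CH2:3].C/[N:7]=[CH:5]/c1ccncc1>>C[C:2]1=[C:6](F)[CH2:3][N:7](C)[C@@H:5](c2ccncc2)[CH2:1]1`: C2 bears the methyl group, C6 bears the fluorine, and the methylene ends C1 and C3 carry neither. The other partner is an imine with a methyl group on N7 and a pyridyl ring on C5. The step drawn here, read from left to right, is a hetero-Diels-Alder reaction of a diene with a heterodienophile. C1-C5 and C3-N7 form in this step, C2-C6 rises to a double bond, and C1-C2, C6-C3 and C5-N7 drop to single bonds. The product ring has six atoms: C2, C6, C3, N7, C5 and C1.

From the structures, the methyl group on C2 should raise the reactivity of the diene a little, while the fluorine on C6 should change the electronics only slightly. The forecaster reasoned that the pyridyl ring made C5 a slightly better electrophile. The forecaster reasoned that neither partner carried a strong activating group, so it expected a barrier above that of an all-carbon case with a good dienophile. The forecaster expected the exchange of two pi bonds for two sigma bonds to release energy. It reasoned that the carbon-nitrogen sigma bond gained was weaker than a carbon-carbon one. It also judged the imine pi bond to be stronger than an alkene pi bond, so it expected less energy release than in the all-carbon case.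

The setting, unless another is named: electronic energy, ωB97M-V/def2-TZVP//B3LYP-D3(BJ)/def2-SVP, the gas phase, with a barrier measured from the separated molecules. The exo saddle point presents a 24.7 kcal/mol barrier above the separated molecules, in electronic energy at ωB97M-V/def2-TZVP//B3LYP-D3(BJ)/def2-SVP in the gas phase. The blind forecast of 28.0 kcal/mol for the barrier in electronic energy above the separated molecules at ωB97M-V/def2-TZVP//B3LYP-D3(BJ)/def2-SVP in the gas phase came out 3.3 kcal/mol too high.

Zero-point energy is the vibrational energy that a molecule keeps even at absolute zero. With that term included, the calculation arrives at a 26.1 kcal/mol barrier above the separated molecules, in electronic energy with zero-point energy at ωB97M-V/def2-TZVP//B3LYP-D3(BJ)/def2-SVP in the gas phase. Enthalpy brings a 25.6 kcal/mol barrier above the separated molecules, in enthalpy at ωB97M-V/def2-TZVP//B3LYP-D3(BJ)/def2-SVP in the gas phase. The step to free energy yields a 39.6 kcal/mol barrier above the separated molecules, in free energy (harmonic, 1 atm) at ωB97M-V/def2-TZVP//B3LYP-D3(BJ)/def2-SVP in the gas phase. Treating the low modes after Grimme yields a 40.2 kcal/mol barrier above the separated molecules, in free energy (low modes after Grimme, 1 atm) at ωB97M-V/def2-TZVP//B3LYP-D3(BJ)/def2-SVP in the gas phase. The standard state comes next, and the harmonic treatment stands at a 37.7 kcal/mol barrier above the separated molecules, in free energy (harmonic, 1 M) at ωB97M-V/def2-TZVP//B3LYP-D3(BJ)/def2-SVP in the gas phase. The low-mode treatment at that standard state stands at a 38.3 kcal/mol barrier above the separated molecules, in free energy (low modes after Grimme, 1 M) at ωB97M-V/def2-TZVP//B3LYP-D3(BJ)/def2-SVP in the gas phase.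

The count can also start at the complex of the two partners, the minimum at the reactant end of the path. From that zero, the saddle point presents a 27.5 kcal/mol barrier above the complex of the two partners, in electronic energy at ωB97M-V/def2-TZVP//B3LYP-D3(BJ)/def2-SVP in the gas phase. The free-energy counterpart is a 30.1 kcal/mol barrier above the complex of the two partners, in free energy (low modes after Grimme, 1 M) at ωB97M-V/def2-TZVP//B3LYP-D3(BJ)/def2-SVP in the gas phase.

The path ends with a reaction energy of -28.6 kcal/mol between the minima at the two ends of the path, in electronic energy at ωB97M-V/def2-TZVP//B3LYP-D3(BJ)/def2-SVP in the gas phase. The relaxed molecules show a reaction energy of -32.7 kcal/mol between the separate, relaxed molecules of the two sides, in electronic energy at ωB97M-V/def2-TZVP//B3LYP-D3(BJ)/def2-SVP in the gas phase. The blind forecast of -31.0 kcal/mol for the reaction energy in electronic energy between the separate, relaxed molecules of the two sides at ωB97M-V/def2-TZVP//B3LYP-D3(BJ)/def2-SVP in the gas phase came out 1.7 kcal/mol too high, which counts as a hit.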